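The forecaster thought at once of a double hydrogen transfer around a closed loop, with both hydrogens expected to be in flight at the same moment. I want to retrace that reasoning and then walk through the calculation.

The structures come before anything else. I have `CCC` and `C=C=NC`. They go to `C=CC` and `C=CNC`. With labels the whole change is `C=[C:9]=[N:8]C.C[CH2:5][CH3:6]>>C[CH:5]=[CH2:6].C=[CH:9][NH:8]C`. Let me fix names: partner A is `C[CH2:5][CH3:6]`, which bears H5, H6, C5 and C6, and partner B is `C=[C:9]=[N:8]C`, which bears N8 and C9. Two bonds to hydrogen break, C5-H5 and C6-H6. Two bonds form, H5-C9 and H6-N8. The reacting atoms close a ring of six atoms at the transition state.

Now the reasoning of the forecaster. The forecaster reasoned that the central carbon of the cumulated system should take up a hydrogen readily, and that the nitrogen with its lone pair should pull the other hydrogen toward itself. It reasoned that the cost of taking two hydrogens out of the alkane would be roughly paid back on the other side. The forecaster concluded that the step should be close to thermoneutral, so the transition state was expected to sit midway, central. On the barrier the forecaster argued that two strong bonds to hydrogen would have to stretch at once with little polar help, and that the nitrogen end should ease this somewhat. The forecaster thought the hydrogen heading to nitrogen would be the further advanced of the two. It reasoned that the forming bond to carbon should therefore be the longer one at the transition state.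

I start with geometry. I take the bond to carbon. The optimised saddle point has H5-C9 at 1.28 Å at the transition state. On that distance, the forecast of 1.45 Å for H5-C9 was 0.17 Å too long. Next the bond to nitrogen. Here I find H6-N8 at 1.40 Å. The forecast of 1.35 Å for H6-N8 was 0.05 Å too short, which counts as a hit. But the guess that the forming bond to carbon would be the longer one did not hold.

What about the two bonds that are being given up? In the same structure, C5-H5 at the transition state, 1.43 Å, is longer than C6-H6, 1.28 Å.

Lengths alone do not tell me how much bonding has changed. I need bond orders, and a convention for them: charges are IAO charges and bond orders are Wiberg bond orders in the IAO basis, at B3LYP-D3(BJ)/def2-SVP. For the forming pair, the bond order of H5-C9 at the transition state, 0.53, is larger than that of H6-N8, 0.36. For the breaking pair, the bond order of C5-H5 at the transition state, 0.40, is smaller than that of C6-H6, 0.56. So the guess that the hydrogen heading to nitrogen would be the further advanced did not hold: the one heading to carbon leads. Then the overall measure: on average the four forming and breaking bonds stand at 49% of their change in bond order at the transition state. Regarding where the saddle point lies, the blind forecast that the transition state would be central holds: this is a central transition state.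

Does charge move between the two molecules? It does: partner A has given up 0.25 e of charge at the transition state.

Now energy. I state the convention once: unless something else is named, an energy here is an electronic energy at ωB97M-V/def2-TZVP on geometries from B3LYP-D3(BJ)/def2-SVP in the gas phase, and a barrier is counted from the separated molecules. What does it cost to bend each molecule into shape? In the calculation, the electronic distortion energy of partner B at B3LYP-D3(BJ)/def2-SVP in the gas phase, 25.4 kcal/mol, is smaller than that of partner A, 47.8 kcal/mol. The 47.8 kcal/mol of electronic energy to distort partner A, the 25.4 kcal/mol of electronic energy to distort partner B and the electronic interaction energy of -29.0 kcal/mol between them add up to the barrier of 44.2 kcal/mol in electronic energy above the separated molecules at B3LYP-D3(BJ)/def2-SVP in the gas phase. Between the two sides of the equation I get a reaction energy in electronic energy between the separate, relaxed molecules of the two sides at ωB97M-V/def2-TZVP//B3LYP-D3(BJ)/def2-SVP in the gas phase that comes to -0.7 kcal/mol. How high is the climb, then? The calculation gives a barrier of 54.0 kcal/mol in electronic energy above the separated molecules at ωB97M-V/def2-TZVP//B3LYP-D3(BJ)/def2-SVP in the gas phase. For this height, the blind forecast of 45.0 kcal/mol for the barrier in electronic energy above the separated molecules at ωB97M-V/def2-TZVP//B3LYP-D3(BJ)/def2-SVP in the gas phase was 9.0 kcal/mol too low.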